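Reading `C[Si](C)(C)[N:5]=[N+:7]=[N-:6].CC(=O)[C:8](C)=[CH2:4]>>CC(=O)[C@:8]1(C)[N:5]([Si](C)(C)C)[N:7]=[N:6][CH2:4]1`, the bonds to make are N5-C8 and N6-C4, and none is broken outright. The step drawn here, read from left to right, is a 1,3-dipolar cycloaddition of an azide to an alkene.

The azide is trimethylsilyl azide, `C[Si](C)(C)[N:5]=[N+:7]=[N-:6]`: a chain of three nitrogens, N5, N7 and N6, with the trimethylsilyl group on N5, a formal plus charge on the middle atom N7 and a formal minus charge on the end atom N6. The alkene, `[CH2:4]=[C:8](C)C(C)=O`, is a ketone. Its double bond runs from the methylene end C4 to C8, and C8 carries a methyl group and an acetyl group.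

The product, `CC(=O)[C@@:8]1(C)[CH2:4][N:6]=[N:7][N:5]1[Si](C)(C)C`, has a ring of five atoms in the sequence C8, N5, N7, N6, C4: three nitrogens and two carbons, with a double bond between N7 and N6 and no formal charges. On the carbon side, C8-C4 drops to a single bond. On the nitrogen side, N5-N7 drops to a single bond. N5 has three single bonds, to silicon, N7 and C8. C8 has four different neighbours, N5, C4, the methyl group and the acetyl group, and the product is drawn as one mirror form at that centre.

The comparison is of electronic energies in the gas phase; the geometries come from B3LYP-D3(BJ)/def2-SVP and stay the same at both levels; each reaction energy is taken between the separate, relaxed molecules of the two sides. This step's reaction energy is -20.5 kcal/mol at B3LYP-D3(BJ)/def2-SVP and -23.2 kcal/mol at ωB97M-V/def2-TZVP; the shift is -2.7 kcal/mol. Among the 636 steps counted for this class, the shift has its median at -2.8 kcal/mol; -3.9 kcal/mol to -1.6 kcal/mol holds eight of ten; this step, one of those counted, lies inside that span. On a further step of the class, take 2.8 kcal/mol off the value at B3LYP-D3(BJ)/def2-SVP, and the result estimates that step's reaction energy at ωB97M-V/def2-TZVP, allowing 1.2 kcal/mol, that span's farthest reach from its median; the margin tells how well the one level can stand in for the other in this class, not how accurate either is. Worked on this step, -20.5 kcal/mol less 2.8 kcal/mol makes -23.3 kcal/mol; the calculation at ωB97M-V/def2-TZVP has -23.2 kcal/mol; the difference, 0.1 kcal/mol, is inside the margin.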